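Which bonds change in this ylide, and what does each product look like?

Start with what sits on the reacting atoms in `C[N+:9](C)([CH2:7][CH3:8])[CH-:3]C1CC1>>[CH2:8]=[CH2:7].C[N:9](C)[CH2:3]C1CC1`: N9 bears a positive charge, two methyl groups, C3 and the ethyl group through C7, while C3 next to it bears the negative charge, one hydrogen and a cyclopropyl group. C8 is the methyl end of that ethyl group, and H8 is one of its three hydrogens.

As drawn, from left to right, this step is an alpha',beta elimination of a free ammonium ylide over five centres, the ylide carbon taking the beta hydrogen, giving an alkene and a tertiary amine.

Now the bonds, by their labels. C3-H8 forms, C8-H8 and C7-N9 break, and C7-C8 rises to a double bond. Ethene, `[CH2:8]=[CH2:7]`, is built from C7 and C8. In the amine, `C[N:9](C)[CH2:3]C1CC1`, N9 and C3 are both uncharged, and C3 is a methylene carbon between N9 and the cyclopropyl group, with the former H8 as its second hydrogen.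

No structure was relaxed in a solvent model: each such model acts on the gas-phase geometries as they are; the barriers told here are electronic energies, all at B3LYP-D3(BJ)/def2-SVP; each barrier stands above the reactant at its lowest located minimum. This step's barrier stands at 5.8 kcal/mol in the gas phase and at 12.1 kcal/mol in a conductor-like polarizable continuum model of acetonitrile; that makes a shift of +6.3 kcal/mol. Across the 35 steps counted in this class, the same change of medium shifts the barrier by +6.3 kcal/mol in the median, and by +4.5 kcal/mol to +7.9 kcal/mol in eight of ten; this step belongs to those counted and lies within that span. As for a further step of this class, the barrier in the gas phase plus 6.3 kcal/mol serves as the estimate of the one in the conductor-like model of acetonitrile; that estimate has a margin of 1.8 kcal/mol, the span's greatest distance from the median; the margin speaks of the shift alone and leaves open whether the continuum model is right. Put to this step, the rule gives 5.8 kcal/mol plus 6.3 kcal/mol, or 12.1 kcal/mol: to the tenth the barrier computed in the conductor-like model of acetonitrile; the barrier in the gas phase, left as it is, lies 6.3 kcal/mol from the value computed in the conductor-like model of acetonitrile.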